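Student: How high is the barrier when a carbon-hydrogen bond of `CC(O)O` adds straight across the carbonyl group of `CNC=O`, and what does the transition state look like?

Let us begin where somebody with nothing but the drawings would begin. The forecaster thought at once of a tight arrangement of four reacting atoms that would have no cyclic conjugated array of electrons to ease it. It reasoned that the hydrogen would travel to the oxygen roughly as a proton, so that the carbon left behind would have to act as the nucleophile. The forecaster argued that the two hydroxyl groups on that carbon would do little to steady a growing negative charge. To the forecaster the carbonyl carbon should be a weak electrophile, since the neighbouring nitrogen was thought to feed its lone pair into the carbonyl group. The oxygen, it thought, would accept a proton readily enough. The forecaster concluded that joining the two carbons would be the hard part and that the barrier should be very high. For the geometry it expected the carbon-hydrogen bond to be stretched but still unbroken and the new carbon-carbon bond to be still long, since it reasoned that carbon-carbon bonding would trail the motion of the hydrogen. The forecaster judged that all three bond changes would be advanced by a good measure, so it expected a central transition state.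

Now to what the drawings fix and what the calculation adds. In the labelled reaction `CN[CH:3]=[O:7].C[CH:6](O)O>>CN[CH:3]([OH:7])[C:6](C)(O)O`, C6-C3 forms, H6-O7 forms and C6-H6 breaks, and the reacting atoms C6, H6, O7 and C3 make a ring of four atoms at the transition state. For the names used from here on, partner A is `C[CH:6](O)O`, which bears H6 and C6, and partner B is `CN[CH:3]=[O:7]`, which bears C3 and O7.

Take the geometry of the saddle point, beginning with the bond between the two carbons. The optimised structure has C6-C3 measuring 2.33 Å at the transition state, against C6-C3 measuring 1.56 Å at the product end of the path. The blind forecast of 2.15 Å for C6-C3 at the transition state is 0.18 Å shorter than the calculated value. The bond that gives up the hydrogen comes next: the calculation starts from C6-H6 measuring 1.11 Å at the reactant end of the path and finds C6-H6 measuring 1.58 Å at the transition state. On this length, the forecast of 1.45 Å for C6-H6 is 0.13 Å shorter than the calculated value and counts as a hit. The hydrogen's new bond shows H6-O7 measuring 1.15 Å. The motion across the saddle point has a single imaginary frequency of 2056i cm-1, and of the stretching of the three forming and breaking bonds in the imaginary mode, C6-H6 makes up 60%.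

How far has each bond come? A word on the measures is needed here: the charges are IAO charges and the bond orders are of Wiberg's kind, in the IAO basis, at B3LYP-D3(BJ)/def2-SVP. Computed in this way, C6-C3 stands at 24% of its change in bond order at the transition state, while C6-H6 stands at 71% of its change in bond order. For the hydrogen's bond to oxygen, H6-O7 stands at 54% of its change in bond order. Over all of them, the three forming and breaking bonds have made 50% of their change in bond order on average. As for where the saddle point lies on the path, the blind forecast that the transition state would be central holds: this is a central transition state.

That leaves your question about the height. The convention comes before any energy: the level is ωB97M-V/def2-TZVP//B3LYP-D3(BJ)/def2-SVP in the gas phase and the energies are given in electronic energy, unless something else is named; a barrier is counted from the complex of the two partners. It helps to ask what each molecule pays to reach its shape at the saddle point. In the calculation, the electronic distortion energy of partner A at B3LYP-D3(BJ)/def2-SVP in the gas phase, 51.7 kcal/mol, is larger than that of partner B, 12.8 kcal/mol. The reaction itself ends with a reaction energy in electronic energy between the minima at the two ends of the path at ωB97M-V/def2-TZVP//B3LYP-D3(BJ)/def2-SVP in the gas phase that comes to 10.9 kcal/mol. The climb to the saddle point comes out as an 86.6 kcal/mol barrier in electronic energy above the complex of the two partners at ωB97M-V/def2-TZVP//B3LYP-D3(BJ)/def2-SVP in the gas phase. Set against that number, the blind forecast of 62.0 kcal/mol for the barrier in electronic energy above the complex of the two partners at ωB97M-V/def2-TZVP//B3LYP-D3(BJ)/def2-SVP in the gas phase lies 24.6 kcal/mol under the calculated value.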